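We stand at the reactant end of the path, with the sultine on the board: `O=[S@:4]1[CH2:1][CH:8]=[CH:6][C@@H:7](c2cccc(Cl)c2)[O:5]1`. Let us walk round its ring. S4 carries an oxygen outside the ring and is bonded to C1, a methylene carbon, and to O5. C1 is joined to C8, C8 is doubly bonded to C6, and C6 is joined to C7. C7 holds a hydrogen and an aryl ring with its chlorine in the meta position, and C7 is bonded to O5, which brings us back to S4. That makes six ring atoms: S4, C1, C8, C6, C7 and O5.

Now we write down what the step does: `O=[S@:4]1[CH2:1][CH:8]=[CH:6][C@@H:7](c2cccc(Cl)c2)[O:5]1>>O=[S:4]=[O:5].Clc1cccc(/[CH:7]=[CH:6]/[CH:8]=[CH2:1])c1`. As drawn, from left to right, this step is a retro-hetero-Diels-Alder loss of sulfur dioxide from a sultine to a diene.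

We compare the two sides atom by atom. On the right, S4 and O5 stand in sulfur dioxide, `O=[S:4]=[O:5]`, and C1, C8, C6 and C7 form the carbon chain of the diene, `[CH2:1]=[CH:8]/[CH:6]=[CH:7]/c1cccc(Cl)c1`. C1 and C7 are the two ends of that chain, and the aryl ring stands on C7 on both sides of the arrow. Two bonds must break, C1-S4 and C7-O5. S4 and O5 stay bonded to each other on both sides, so that unit leaves carbon at C1 and at C7. C1-C8 and C6-C7 each rise to a double bond, C8-C6 drops to a single bond, and O5-S4 rises to a double bond.

One convention for the numbers to come: the bond orders are of Wiberg's kind, in the IAO basis. What the drawing leaves open is the path between the two sides.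

Where does the transition state lie? In the calculation, the transition state lies at 40% of the stretch of the path in which the bonds change.

For the energies we agree on this: unless something else is named, an energy here is an electronic energy at B3LYP-D3(BJ)/def2-SVP in the gas phase, and a barrier is counted from the minimum at the reactant end of the path.

Our eyes go to C1-S4 and C7-O5: 2% into the stretch of the path in which the bonds change, the electronic energy at B3LYP-D3(BJ)/def2-SVP in the gas phase stands at 4.6 kcal/mol above the minimum at the reactant end of the path; C1-S4 is 1.91 Å long (bond order 0.78), C7-O5 is 1.48 Å long (0.88).

How high does the transition state stand? The climb comes out as a barrier of 16.6 kcal/mol in electronic energy above the minimum at the reactant end of the path at B3LYP-D3(BJ)/def2-SVP in the gas phase. Right beside it the calculation places a barrier of 20.0 kcal/mol in electronic energy above the minimum at the reactant end of the path at ωB97M-V/def2-TZVP//B3LYP-D3(BJ)/def2-SVP in the gas phase.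

How far have the two breaking bonds moved in bond order at that point? The two breaking bonds have made 51% of their change in bond order at the transition state, on average: by that measure (under 40% early, over 60% late) it is central; where it lies on the way, in per cent of the stretch, is another measure. Along the path the bonds change in one stage.

We come back to C1-S4 and C7-O5: 76% into the stretch of the path in which the bonds change, the electronic energy at B3LYP-D3(BJ)/def2-SVP in the gas phase stands at 10.2 kcal/mol above the minimum at the reactant end of the path; C1-S4 is 2.55 Å long (bond order 0.17), C7-O5 is 2.37 Å long (0.10).

At 76% of that stretch the path is not yet at its end: the energy there lies 5.7 kcal/mol above the minimum at the product end of the path. The step as a whole comes with a 4.5 kcal/mol reaction energy in electronic energy between the minima at the two ends of the path at B3LYP-D3(BJ)/def2-SVP in the gas phase.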